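`C/[C:5](O)=[C:1](\N)C[CH:12]=[O:10]>>C[C@@:5]1(O)[O:10][C@@H:12]2C[C@@:1]21N` is the first reaction of the case under discussion, and `C/[C:11](=[N:2]\O[CH:4]=[CH2:9])[NH2:13]>>[H]/[N:13]=[C:11](\C)[N:2]1O[CH:4]1[CH3:9]` is the second. Each is one computed step, each begins with an open chain, and each ends with a ring that the chain did not have. The discussion reads both drawings atom by atom, one reaction at a time.

The first reaction starts from `C/[C:5](O)=[C:1](\N)C[CH:12]=[O:10]`, a chain of five carbons that bears one nitrogen and two oxygens. A methyl group stands at one end. Next to it comes C5, which bears a hydroxy group and is double-bonded to C1. C1 bears an amino group and a methylene group, and that methylene joins C1 to C12, the carbon of an aldehyde group, whose oxygen is O10. The molecule has two double bonds, C5-C1 and C12-O10, with one methylene group between them. Two bonds form in this step, C1-C12 and C5-O10. C5-C1 drops to a single bond, and C12-O10 drops to a single bond. No bond breaks outright, and no hydrogen changes its atom: each one sits in the product on the atom that bore it in the reactant. C1, C12, O10 and C5 are the reacting atoms, and at the saddle point they form a ring of four atoms.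

The product has two rings that share C1-C12. One ring has four members, C5, O10, C12 and C1. The other has three members, C1, C12 and the methylene carbon. C5 now bears the methyl group, the hydroxy group, O10 and C1, which puts two oxygens on one carbon. C1 bears the amino group and three carbons. C12 bears O10, its own hydrogen, the methylene carbon and C1. The reactant had two double bonds and the product has none, and the drawing gives C5, C12 and C1 a defined configuration.

Each barrier is counted from the minimum at the reactant end of the path; all stand at ωB97M-V/def2-TZVP on geometries from B3LYP-D3(BJ)/def2-SVP in the gas phase. A frequency calculation at B3LYP-D3(BJ)/def2-SVP gives the zero-point and thermal terms; the temperature is 298.15 K. The first reaction's barrier in kcal/mol: electronic energy 60.4; with zero-point energy 59.1; enthalpy 58.5; free energy (harmonic, 1 atm) 60.2; free energy (low modes after Grimme, 1 M) 60.1.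

The second reaction starts from `[CH2:9]=[CH:4]O/[N:2]=[C:11](\C)[NH2:13]`, a chain with seven heavy atoms. Its centre is C11, which bears a methyl group and an amino group, N13, and is double-bonded to N2. N2 is joined to an oxygen, and that oxygen bears a vinyl group, in which C4 is double-bonded to the terminal methylene carbon C9. H13 is one of the two hydrogens on N13. The molecule has two double bonds, C11-N2 and C4-C9, with that oxygen between them. Two bonds form in this step, C9-H13 and C4-N2, and one bond breaks, N13-H13. C11-N13 rises to a double bond, C11-N2 drops to a single bond, and C4-C9 drops to a single bond. H13, N13, C11, N2, C4 and C9 are the reacting atoms, and at the saddle point they form a ring of six atoms. The oxygen has no bond that changes.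

H13 passes from nitrogen to carbon. C9 ends as a methyl group on C4, and N13 ends with one hydrogen, double-bonded to C11. The product has one ring of three members, N2, the oxygen and C4. N2 now bears C11, the oxygen and C4, and C4 bears the oxygen, N2, the new methyl group and its own hydrogen. The reactant had two double bonds and the product has one.

The second reaction's barrier in kcal/mol: electronic energy 59.8; with zero-point energy 57.1; enthalpy 56.4; free energy (harmonic, 1 atm) 58.6; free energy (low modes after Grimme, 1 M) 58.1.

Read side by side, in the second reaction a hydrogen is among the atoms whose bonds form or break, in the first reaction none is; both start from one molecule and end as one; the two are paired because their electronic barriers lie within 5.0 kcal/mol, their heavy atoms within three, they share no molecule and are not of one class. Both drawings show two bonds that form, and both end with a ring that has an oxygen in it. Both starting chains carry a methyl group, an amino group and two double bonds. The new bonds themselves differ: the first reaction joins carbon to carbon and carbon to oxygen, the second joins carbon to hydrogen and carbon to nitrogen. The first product has two rings and no double bond; the second product has one ring and one double bond. The amino group of the first reaction comes through with both its hydrogens on it, and the amino group of the second gives one up and ends as an imine. The first chain bears a hydroxy group and an aldehyde group, the second a nitrogen-oxygen link and a vinyl group.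

Moving the standard state from 1 atm to 1 M leaves both free-energy barriers as they are: in each reaction one species goes in and one saddle point comes out. Apart from the standard state, the last step moves the first reaction's barrier by -0.1 and the second's by -0.5 kcal/mol: the low modes' treatment after Grimme.

In electronic energy the two barriers lie within 1.0 kcal/mol of each other; in free energy (low modes after Grimme, 1 M) the first reaction's is the higher by 2.0 kcal/mol. Step by step, the first reaction's barrier less the second's changes by +1.4 with zero-point energy, by +0.1 on the way to enthalpy, by -0.5 on the way to free energy and by +0.4 kcal/mol in the last step: together +1.4 kcal/mol, from +0.6 kcal/mol in electronic energy to +2.0 kcal/mol in free energy (low modes after Grimme, 1 M); a plus raises the first reaction's barrier against the second's. The largest of the four parts is that of zero-point energy; in 74 of every 100 pairs of this kind (a hydrogen at the changing bonds in one reaction alone; both from one molecule to one) drawn as this one is, computed alike, in which one step leads at all, the same step leads. With zero-point energy the second reaction's barrier changes by -2.7 and the first reaction's by -1.3 kcal/mol: the lower step, by 1.4 kcal/mol, is the second reaction's.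

The bond that breaks, N13-H13, sits in the amino group on C11, the group that hands H13 across to C9. The first reaction has nine modes above 2,500 cm-1 in the reactant and nine at the saddle point; the second has eight and seven; in both the first count equals the number of bonds to hydrogen atoms; the second reaction has one such mode fewer at its saddle point and one bond to hydrogen that breaks, N13-H13; the first reaction has none fewer and none that breaks. Counted off the drawings, the bonds to hydrogen sit on carbon, nitrogen and oxygen in the first reaction and on carbon and nitrogen in the second. With the bonds to hydrogen taken apart from everything else in the two molecules, the modes above 2,500 cm-1 move the first reaction's barrier by +0.5 and the second's by -5.5 kcal/mol: the second reaction's part is the lower by 6.0 kcal/mol; all other modes together move the first's by -1.8 and the second's by +2.8 kcal/mol. For the pair drawn at the outset, whose second reaction moves a hydrogen from nitrogen to carbon, the zero-point step is the lower where a hydrogen is among the atoms whose bonds form or break, as in 79 of 100 pairs of this kind; here every pair of the kind is counted, whichever step leads, and only the two zero-point steps are compared. The modes above 2,500 cm-1 are the stretches of the bonds to hydrogen; in the second reaction the hydrogen whose bond breaks has no such stretch at the saddle point, and that stretch's zero-point energy comes off the barrier; the modes above 2,500 cm-1 put 6.0 kcal/mol between the two zero-point steps, and all other modes together take back 4.6 kcal/mol of it.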